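`O=[C:8]1[CH2:3]/[C:1](=C/c2ccoc2)[O:7]1`

A carbonyl group at C8, a methylene group at C3 and an exocyclic alkene at C1 stand on the reacting atoms of this reaction: `O=[C:8]1[CH2:3]/[C:1](=C/c2ccoc2)[O:7]1>>O=[C:8]=[O:7].C(c1ccoc1)=[C:1]=[CH2:3]`

The step drawn here, read from left to right, is a loss of carbon dioxide from a 4-alkylidene beta-lactone to an allene.

What is the molecule on the left? It is `O=[C:8]1[CH2:3]/[C:1](=C/c2ccoc2)[O:7]1`, a lactone with a four-membered ring. The ring oxygen O7 links the carbonyl carbon C8 to C1, and the methylene carbon C3 links C8 to C1 by the other path. The alkene carbon outside the ring bears one hydrogen and a furan ring, bonded through the furan carbon beta to its oxygen.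

What stands on the right? There are two molecules: carbon dioxide, `O=[C:8]=[O:7]`, and the allene `[CH2:3]=[C:1]=Cc1ccoc1`. The carbon dioxide is built from C8, O7 and the carbonyl oxygen of the lactone. The allene has C1 as its middle carbon, C3 as its methylene end and the furan-bearing carbon as its other end.

Which bonds are new? No pair of atoms becomes newly bonded. C3-C1 rises to a double bond, and C8-O7 rises to a double bond.

Which bonds are gone? C3-C8 breaks and O7-C1 breaks, and these two bonds lie opposite each other in the ring.

Both reaction energies are differences between the separate, relaxed molecules of the two sides, product side less reactant side; energies, geometries and harmonic frequencies alike come from B3LYP-D3(BJ)/def2-SVP, gas phase; throughout this class one molecule becomes two; each species counts as an ideal gas at 1 atm, 298.15 K. A correction of -14.2 kcal/mol leads from this step's reaction energy of 2.1 kcal/mol in electronic energy to -12.1 kcal/mol in free energy. -12.0 kcal/mol is the entropy term by itself: splitting one molecule into two trades vibration for translation and rotation; beside the entropy term stands -2.2 kcal/mol of zero-point energy and thermal enthalpy. Over 8,144 computed steps of every class in which one molecule becomes two (up to 24 non-hydrogen atoms), the median correction is -15.1 kcal/mol, four in five from -17.1 kcal/mol to -13.3 kcal/mol; for a step whose class is not counted, that gives: electronic reaction energy less 15.1 kcal/mol, margin 2.0 kcal/mol. The margin is too narrow for some kinds of splitting, though, which take off about 18 kcal/mol. Within the class, over 60 counted steps, the correction has its median at -14.1 kcal/mol; -14.3 kcal/mol to -13.6 kcal/mol holds four of five; the step told here stands inside that range. To estimate the reaction energy in free energy of a further step of this class, take 14.1 kcal/mol off its electronic reaction energy and allow 0.5 kcal/mol (how far that range reaches from its median); such a margin covers the correction alone and says nothing of how accurate either reaction energy is. This step by the coarser rule: -13.0 kcal/mol, against -12.1 kcal/mol from the calculation, a gap of 0.9 kcal/mol, inside that rule's margin of 2.0 kcal/mol. The class's rule, worked likewise: 2.1 kcal/mol less 14.1 kcal/mol gives -12.0 kcal/mol, 0.1 kcal/mol from the computed -12.1 kcal/mol, inside the class's margin of 0.5 kcal/mol; the nearer estimate is the class's.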